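The nitrile oxide `C=C[C:5]#[N+:2][O-:7]` has a vinyl group on C5, and C5 is joined through N2 to O7, which bears the formal negative charge. The second partner, `C[C:9]1=[CH:8]CCCC1=O`, is a six-membered ring ketone with a ring double bond between C8 and C9. C9 carries the methyl group and stands next to the carbonyl carbon, while C8 carries one hydrogen and is joined to a ring methylene group. C5 and O7 are the atoms that bond to the ring carbons, and they can meet C8 and C9 in two ways.

On path 2, C5-C8 and O7-C9 are the new bonds: `C=C[C:5]#[N+:2][O-:7].C[C:9]1=[CH:8]CCCC1=O>>C=C[C:5]1=[N:2][O:7][C@@:9]2(C)C(=O)CCC[C@@H:8]12`. On path 1 the pairing is crossed, with C5-C9 and O7-C8 as the new bonds: `C=C[C:5]#[N+:2][O-:7].C[C:9]1=[CH:8]CCCC1=O>>C=C[C:5]1=[N:2][O:7][C@H:8]2CCCC(=O)[C@@:9]12C`. On either path two bonds form, C8-C9 drops to a single bond, C5-N2 drops from a triple to a double bond, and the reacting atoms form a ring of five atoms at the transition state. Both products contain a ring of C5, N2, O7 and the two former alkene carbons, fused to the six-membered ring along C8-C9, and both keep the vinyl group and the ketone. In the product of path 2, C9 bears the methyl group, O7, C8 and the carbonyl carbon, and C8 bears C5. In the product of path 1, C9 bears the methyl group, C5, C8 and the carbonyl carbon, and C8 bears O7.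

From these structures one would expect an electronic preference for O7 to go to C8 and for C5 to go to C9, the pairing of path 1. The forecaster reasoned that the bond to C5 would be the most developed one at the transition state. The forecaster argued that path 1 would force that bond onto C9 and would build a quaternary carbon there. The approach of C5 to a carbon already bearing a methyl group, a ring bond and the carbonyl group should be difficult, and the vinyl group on C5 should add to that cost. Path 2 would let C5 bond to the open methine carbon C8, and it would leave O7 to close late onto C9. The forecaster thought that a small oxygen end forming its bond late would meet little cost at the quaternary center. The forecaster judged that the cost at the carbon end would outweigh the electronic preference. The forecaster expected that path 2 would have the lower barrier, and it guessed a definite gap between the two.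

Energies are given in electronic energy at ωB97M-V/def2-TZVP//B3LYP-D3(BJ)/def2-SVP in the gas phase, unless something else is named, and a barrier is counted from the separated molecules. The blind forecast that path 2 would have the lower barrier does not hold: the barrier in electronic energy above the separated molecules at ωB97M-V/def2-TZVP//B3LYP-D3(BJ)/def2-SVP in the gas phase on path 1, 11.1 kcal/mol, is lower than that on path 2, 13.9 kcal/mol. As for the size of the separation, the blind forecast of 2.5 kcal/mol for the gap by which path 2 would lie below the other, both barriers taken in electronic energy above the separated molecules at ωB97M-V/def2-TZVP//B3LYP-D3(BJ)/def2-SVP in the gas phase, came out 5.3 kcal/mol too large. Path 1 is favoured over path 2, of the paths computed: the barrier in electronic energy above the separated molecules at ωB97M-V/def2-TZVP//B3LYP-D3(BJ)/def2-SVP in the gas phase of path 2 lies 2.8 kcal/mol above that of path 1.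

What do the two transition states look like? By bond order is meant the Wiberg bond order in the IAO basis, by charge the IAO charge, at B3LYP-D3(BJ)/def2-SVP. The transition state is early in both paths. On path 2, C5-C8 has covered 34% of the way to its product bond order at the transition state of path 2, and O7-C9 has covered 19% of the way to its product bond order. C5-C8 is further along than O7-C9 at the transition state of path 2. On path 1, C5-C9 has covered 29% of the way to its product bond order at the transition state of path 1, and O7-C8 has covered 29% of the way to its product bond order.

What of the charges at these two saddle points? The two paths are about the same in the charge on C5 and the charge on O7, all at the transition state. At the two ring carbons of the reacting double bond, path 1 shows -0.07 e on C9 at the transition state of path 1 and -0.06 e on C8. Path 2 shows -0.14 e on C8 at the transition state of path 2 and 0.00 e on C9.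

And the products, which differ in the ring carbon that bears O7? The reaction energy in electronic energy between the separate, relaxed molecules of the two sides at ωB97M-V/def2-TZVP//B3LYP-D3(BJ)/def2-SVP in the gas phase on path 1, -46.3 kcal/mol, and that on path 2, -46.6 kcal/mol, are about the same. Finally, the barrier in electronic energy above the separated molecules at B3LYP-D3(BJ)/def2-SVP in the gas phase on path 1, 6.7 kcal/mol, is lower than that on path 2, 8.7 kcal/mol.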